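Both reactants are drawn as a four-atom chain with a double bond at each side. In the hydroxy member, `C[C:2](=[C:5](C)C)/[C:4](O)=[N:3]/N`, C5 carries two methyl groups and is double-bonded to C2, which carries one methyl group. C2 is single-bonded to C4, and C4 is double-bonded to N3, which carries an amino group of its own. The amino member, `C[C:2](=[C:5](C)C)/[C:4](N)=[N:3]/N`, is the same molecule except at C4, where an amino group stands in place of the hydroxy group.

The products, `C[C:2]1=[C:4](O)[N:3](N)[C:5]1(C)C` and `C[C:2]1=[C:4](N)[N:3](N)[C:5]1(C)C`, are four-membered rings. C5-N3 forms. C2-C5 drops to a single bond, C4-C2 rises to a double bond, and C4-N3 drops to a single bond. The reacting atoms make a ring of four at the transition state. The varied group sits on C4, an atom of that ring that takes part in two of the changing bonds but is not an end of the new bond; N3, which is such an end, is its direct neighbour.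

What would a chemist guess from these drawings alone? The forecaster reasoned that the group on C4 acts by pushing its lone pair into the bond from C4 to N3. It reasoned that this extra density on N3 would make the nitrogen a readier partner for C5. The forecaster thought that the same push should steady the new double bond at C4 in the ring. The amino group was thought to be the stronger pusher of the two, since nitrogen should let go of its lone pair more readily than oxygen. The forecaster judged that the methyl groups on C5 and C2 would cancel between the two members. The amino member was therefore expected to close with the lower barrier, the gap being expected to come from donor strength alone.

Now the energies, with one convention: unless something else is named, an energy here is an electronic energy at B3LYP-D3/TZVP in the gas phase, and a barrier is counted from the reactant as the data set optimised it on its own. The energies are the RGD1 data set's own, at B3LYP-D3/TZVP; the set assigned each saddle point to its reaction with a trained classifier and reports no path followed from any of them at a DFT level; bond orders and charges are ours, at B3LYP-D3(BJ)/def2-SVP on the data set's geometries.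

On the two barriers: the blind forecast that the amino member would have the lower barrier holds: the barrier in electronic energy at B3LYP-D3/TZVP in the gas phase (above the reactant as the data set optimised it on its own) for the amino member, 38.4 kcal/mol, is lower than that for the hydroxy member, 41.7 kcal/mol. The calculation gives the difference directly: the barrier in electronic energy at B3LYP-D3/TZVP in the gas phase (above the reactant as the data set optimised it on its own) of the hydroxy member lies 3.3 kcal/mol above that of the amino member. On the size of that gap: the blind forecast of 2.0 kcal/mol for the gap by which the amino member would lie below the other, both barriers taken in electronic energy at B3LYP-D3/TZVP in the gas phase (above the reactant as the data set optimised it on its own), came out 1.3 kcal/mol too small, which counts as a hit.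

Next, the two saddle points side by side. For what follows, by bond order is meant the Wiberg bond order in the IAO basis, by charge the IAO charge, at B3LYP-D3(BJ)/def2-SVP on the data set's geometries. On where each saddle point sits between its two sides, the transition state is central in both members. The atoms to ask about are the two ends of the new bond, and the calculation finds that the two members are about the same in the charge on C5 and the charge on N3, all at the transition state.

That leaves the ring products, where the calculation finds that the reaction energy in electronic energy at B3LYP-D3/TZVP in the gas phase (between the molecules of the two sides, each as the data set optimised it on its own) for the hydroxy member, 24.2 kcal/mol, is higher than that for the amino member, 22.7 kcal/mol.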